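A: How high is the barrier for this hydrogen to move, and how far does the number differ from one level of theory to another?

B: Let us take the groups around the reacting atoms before any energy, and here is the step as drawn: `CC(C)/[N:6]=[C:4](\C)[CH:8]=[C:3](C)[CH3:1]>>CC(C)[NH:6]/[C:4](C)=[CH:8]\[C:3](C)=[CH2:1]`. On the left, N6 carries an isopropyl group and is double-bonded to C4. C4 carries a methyl group and is joined to C8, a carbon with one hydrogen of its own. C8 is double-bonded to C3, and C3 carries two methyl groups, one of which is C1, the carbon that holds H1. On the right, the former H1 sits on N6, which keeps its isopropyl group, and C1 has become a methylene end on C3.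

Reading the two sides against each other, H1-C1 breaks and H1-N6 forms. C1-C3 rises to a double bond, C3-C8 drops to a single bond, C8-C4 rises to a double bond, and C4-N6 drops to a single bond.

As drawn, from left to right, this step is a [1,5] sigmatropic shift of hydrogen from a methyl group, cis to the imine carbon and facing the lone pair of nitrogen, to the nitrogen of a 1-azadiene, giving a dienamine.

The saddle point and the minima on both sides were optimised at B3LYP-D3(BJ)/def2-SVP, and every other level in this answer is a single point on those geometries. That leaves two questions open. How high does the saddle point stand above the reactant? And how far does that figure differ from level to level?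

Unless the sentence names something else, read every energy as electronic energy at B3LYP-D3(BJ)/def2-SVP in the gas phase and every barrier as measured from the reactant at its lowest located minimum.

Begin with the level at which the geometries were found, the reference for every shift that comes later. The calculation gives a 23.7 kcal/mol barrier at B3LYP-D3(BJ)/def2-SVP in the gas phase, in electronic energy, above the reactant at its lowest located minimum, alongside a 1.2 kcal/mol reaction energy at B3LYP-D3(BJ)/def2-SVP in the gas phase, in electronic energy, between the reactant and the product, each at its lowest located minimum.

Now take a second functional on the same basis set. Single points here yield a 21.6 kcal/mol barrier at PBE0-D3(BJ)/def2-SVP//B3LYP-D3(BJ)/def2-SVP in the gas phase, in electronic energy, above the reactant at its lowest located minimum, with a 0.6 kcal/mol reaction energy at PBE0-D3(BJ)/def2-SVP//B3LYP-D3(BJ)/def2-SVP in the gas phase, in electronic energy, between the reactant and the product, each at its lowest located minimum. Set against B3LYP-D3(BJ)/def2-SVP, PBE0-D3(BJ)/def2-SVP//B3LYP-D3(BJ)/def2-SVP lowers the barrier, counted from the reactant at its lowest located minimum, by 2.1 kcal/mol; both barriers are in electronic energy in the gas phase.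

Next comes a pair of levels that share one functional across two basis sets. The first of the pair brings a 29.2 kcal/mol barrier at M06-2X/6-31G(d)//B3LYP-D3(BJ)/def2-SVP in the gas phase, in electronic energy, above the reactant at its lowest located minimum, with a 4.7 kcal/mol reaction energy at M06-2X/6-31G(d)//B3LYP-D3(BJ)/def2-SVP in the gas phase, in electronic energy, between the reactant and the product, each at its lowest located minimum. Set against B3LYP-D3(BJ)/def2-SVP, M06-2X/6-31G(d)//B3LYP-D3(BJ)/def2-SVP raises the barrier, counted from the reactant at its lowest located minimum, by 5.5 kcal/mol; both barriers are in electronic energy in the gas phase. The second of the pair brings a 27.2 kcal/mol barrier at M06-2X/def2-TZVP//B3LYP-D3(BJ)/def2-SVP in the gas phase, in electronic energy, above the reactant at its lowest located minimum, with a 0.7 kcal/mol reaction energy at M06-2X/def2-TZVP//B3LYP-D3(BJ)/def2-SVP in the gas phase, in electronic energy, between the reactant and the product, each at its lowest located minimum. Set against B3LYP-D3(BJ)/def2-SVP, M06-2X/def2-TZVP//B3LYP-D3(BJ)/def2-SVP raises the barrier, counted from the reactant at its lowest located minimum, by 3.5 kcal/mol; both barriers are in electronic energy in the gas phase.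

Two further functionals remain, each with its own basis set. One of them comes out at a 26.5 kcal/mol barrier at ωB97X-D/6-311+G(d,p)//B3LYP-D3(BJ)/def2-SVP in the gas phase, in electronic energy, above the reactant at its lowest located minimum, with a 1.3 kcal/mol reaction energy at ωB97X-D/6-311+G(d,p)//B3LYP-D3(BJ)/def2-SVP in the gas phase, in electronic energy, between the reactant and the product, each at its lowest located minimum. Set against B3LYP-D3(BJ)/def2-SVP, ωB97X-D/6-311+G(d,p)//B3LYP-D3(BJ)/def2-SVP raises the barrier, counted from the reactant at its lowest located minimum, by 2.8 kcal/mol; both barriers are in electronic energy in the gas phase. The other comes out at a 27.6 kcal/mol barrier at ωB97M-V/def2-TZVP//B3LYP-D3(BJ)/def2-SVP in the gas phase, in electronic energy, above the reactant at its lowest located minimum, with a 1.7 kcal/mol reaction energy at ωB97M-V/def2-TZVP//B3LYP-D3(BJ)/def2-SVP in the gas phase, in electronic energy, between the reactant and the product, each at its lowest located minimum. Set against B3LYP-D3(BJ)/def2-SVP, ωB97M-V/def2-TZVP//B3LYP-D3(BJ)/def2-SVP raises the barrier, counted from the reactant at its lowest located minimum, by 3.9 kcal/mol; both barriers are in electronic energy in the gas phase.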